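Which bonds have to be made and broken in `CC(=O)[N-:1]/[N+:4](C)=[N:7]/C.COC[CH:3]=[CH2:8]>>COC[C@H:3]1[N:7](C)[N:4](C)[N:1](C(C)=O)[CH2:8]1`, and what stands at each reacting atom?

N7-C3 and N1-C8 are the two bonds to make, and no bond breaks outright. The step drawn here, read from left to right, is a 1,3-dipolar cycloaddition of an azimine to an alkene. Take the molecules one at a time. On the left, the azimine is an open chain of three nitrogen atoms, N1, N4 and N7. N1 carries the formal negative charge and an acetyl group. N4 carries the formal positive charge and a methyl group, and a double bond joins it to N7. N7 carries a methyl group of its own. The alkene partner is an ether with a double bond between C3 and C8: C3 bears one hydrogen and the methoxymethyl group, and C8 is the methylene end. Of the two ends of the nitrogen chain, N7 bonds to the substituted carbon C3 and N1 bonds to the methylene end C8. On the right stands one neutral molecule, with a ring of five atoms, three of them nitrogen and two of them carbon. In that ring, N7-N4 drops to a single bond, and C3-C8 drops to a single bond as well. The formal charges on N1 and N4 are gone from the drawing. C3 is drawn as a stereocentre with a defined configuration in the product.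

Throughout this class two molecules become one; everything here is at B3LYP-D3(BJ)/def2-SVP in the gas phase, the geometries and harmonic frequencies too; a reaction energy here is the product side's energy less the reactant side's, taken between the separate, relaxed molecules of the two sides. The electronic reaction energy of this step, -47.5 kcal/mol, becomes -42.4 kcal/mol with zero-point energy: the correction amounts to +5.1 kcal/mol. Joining two molecules into one turns part of their free motion into vibrations; each vibration holds zero-point energy even at absolute zero, and the product side carries more of that energy. Class aside, over 22,029 computed steps in which two molecules become one, none larger than 28 non-hydrogen atoms, the middle one of the corrections is +4.5 kcal/mol; four in five stay between +3.4 kcal/mol and +5.6 kcal/mol; without a class to go by, the estimate is the electronic reaction energy plus 4.5 kcal/mol, give or take 1.1 kcal/mol. That count is mostly of cycloadditions, though, and a whole class of any kind can lie outside its margin. In this class by itself 232 steps are counted: a median correction of +4.6 kcal/mol, with four in five from +4.2 kcal/mol to +5.1 kcal/mol; this step lies at the upper end of that range. For a further step of the class: add 4.6 kcal/mol to its electronic reaction energy to obtain the one with zero-point energy; margin 0.5 kcal/mol (how far that range reaches from its median); such a margin covers the correction alone and says nothing of how accurate either reaction energy is. For this step the coarser estimate is -43.0 kcal/mol, the computed value -42.4 kcal/mol: 0.6 kcal/mol away, inside the coarser rule's margin of 1.1 kcal/mol. By the class's median, -47.5 kcal/mol plus 4.6 kcal/mol, the estimate for this step is -42.9 kcal/mol: a gap of 0.5 kcal/mol to the computed -42.4 kcal/mol, inside the class's margin of 0.5 kcal/mol; the nearer estimate is the class's.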